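In `O=[CH:1][NH:9]CCO>>[H][H].O=[C:1]=[N:9]CCO`, you have H9-H1 to make, and C1-H1 and N9-H9 to break. What changes in this step is this: a hydrogen-hydrogen bond forms, a carbon-hydrogen bond breaks, a hydrogen-nitrogen bond breaks and a carbon-nitrogen single bond becomes a double bond; the class of this step holds steps that start from one molecule, taken from two public data sets and computed anew, that share one pattern of such changes with it. Of a structure only the changing bonds, and which of them have an atom in common, decide on membership; 8 non-hydrogen atoms is the largest member's size. What is the starting molecule? It is a formamide whose nitrogen carries a hydroxyethyl group. C1 is the formyl carbon, and it bears a doubly bonded oxygen, the hydrogen H1 and the nitrogen N9. And N9? It bears C1, the hydrogen H9 and a chain of two methylene groups that ends in a hydroxyl group. You can see that the two hydrogens to be lost sit on neighbouring atoms, H1 on C1 and H9 on N9. Where do they end up? H1 and H9 are joined to each other in a new molecule, dihydrogen. What is new in the other product, an isocyanate? N9-C1 rises to a double bond. C1 now bears two doubly bonded neighbours and no hydrogen, and N9 bears C1 and the chain. Which atoms make up the ring of the reacting atoms? At the saddle point, H1, C1, N9 and H9 form a ring of four atoms. The two barriers are taken from the minimum at the reactant end of the path; one level serves throughout, B3LYP-D3(BJ)/def2-SVP in the gas phase, for geometries and harmonic frequencies too; in this class one molecule passes through the saddle point. The zero-point energy is the vibrational energy left at absolute zero; the saddle point's share less the starting point's is added to the electronic barrier. With zero-point energy the barrier of this step reads 77.4 kcal/mol, in electronic energy 84.5 kcal/mol: they differ by the correction, -7.1 kcal/mol. 50 of this class's steps give a median correction of -6.8 kcal/mol; their middle four fifths span -8.1 kcal/mol to -6.3 kcal/mol; the step told here lies inside that range. A margin of 1.3 kcal/mol around the electronic barrier less 6.8 kcal/mol took in at least four in five of these steps: keep it for a further step. On this step the rule predicts 77.7 kcal/mol, the calculation finds 77.4 kcal/mol, 0.3 kcal/mol away, inside the margin.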